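Which frontier orbitals meet when these two molecules approach each other? That cannot be asked until the molecules are in view, and the reaction as drawn is `CC(=O)[C:6]#[N+:7][O-:4].C[C:9](C)=[N:2]C1CC1>>CC(=O)[C:6]1=[N:7][O:4][C:9](C)(C)[N:2]1C1CC1`. The step drawn here, read from left to right, is a 1,3-dipolar cycloaddition of a nitrile oxide to an imine. Partner A is `CC(=O)[C:6]#[N+:7][O-:4]`, which bears O4, C6 and N7, and partner B is `C[C:9](C)=[N:2]C1CC1`, which bears N2 and C9. Partner A has the HOMO of partner A at -7.6 eV at B3LYP-D3(BJ)/def2-SVP and the LUMO of partner A at -2.3 eV at B3LYP-D3(BJ)/def2-SVP. Partner B has the HOMO of partner B at -6.5 eV at B3LYP-D3(BJ)/def2-SVP and the LUMO of partner B at 0.1 eV at B3LYP-D3(BJ)/def2-SVP. Two pairings of filled with empty orbital are open, and what has to be known is the gap of each. Of the two, the gap from the HOMO of partner B to the LUMO of partner A at B3LYP-D3(BJ)/def2-SVP, 4.2 eV, is smaller than the gap from the HOMO of partner A to the LUMO of partner B at B3LYP-D3(BJ)/def2-SVP, 7.8 eV.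

Orbitals alone make no bonds, so on to the drawn structures. Two bonds form, C6-N2 and O4-C9, and they close a ring of five atoms: C6, N7, O4, C9 and N2. C6-N7 is drawn triple on the left and double on the right, and N2-C9 drops to a single bond. C6 carries the acetyl group, C9 carries two methyl groups, and N2 carries the cyclopropyl ring. Do the two new bonds keep pace with each other? And where on the path does the saddle point lie?

Answering that needs a measure of progress: the charges are IAO charges and the bond orders are of Wiberg's kind, in the IAO basis, at B3LYP-D3(BJ)/def2-SVP. The optimised saddle point has lengths of 2.07 Å for C6-N2 and 3.06 Å for O4-C9 at the transition state. In the finished ring the calculation has C6-N2 at 1.39 Å at the product end of the path and O4-C9 at 1.45 Å. Lengths are one thing, bond orders another. C6-N2 has covered 25% of the way to its product bond order at the transition state, and O4-C9 has covered 5% of the way to its product bond order. C6-N2 is further along than O4-C9 at the transition state. On average the two forming bonds stand at 15% of their change in bond order at the transition state, and the saddle point is early.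

Has charge moved between the partners by this point? Partner B has given up 0.21 e of charge at the transition state.

What does it cost to bend each partner into that shape? One convention comes before any such figure: unless something else is named, an energy here is an electronic energy at ωB97X-D/def2-SVP on geometries from B3LYP-D3(BJ)/def2-SVP in the gas phase and a barrier is counted from the separated molecules. The electronic distortion energy of partner B at B3LYP-D3(BJ)/def2-SVP in the gas phase, 2.4 kcal/mol, is smaller than that of partner A, 13.5 kcal/mol. And what do the bent partners get back from each other? The calculation gives an electronic interaction energy of -14.5 kcal/mol between the two distorted partners at the transition state at B3LYP-D3(BJ)/def2-SVP in the gas phase.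

How high is the barrier, and how firmly can one name a figure for it? In the calculation, with the saddle point and the minima on both sides kept as optimised at B3LYP-D3(BJ)/def2-SVP, the barrier in electronic energy above the separated molecules in the gas phase comes to 9.1 kcal/mol at B3LYP/6-31G(d), 4.7 kcal/mol at M06-2X/6-31G(d) and 4.3 kcal/mol at ωB97X-D/def2-SVP.

Where does the step end? The computed answer is a -50.2 kcal/mol reaction energy in electronic energy between the separate, relaxed molecules of the two sides at ωB97X-D/def2-SVP//B3LYP-D3(BJ)/def2-SVP in the gas phase.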